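`CCOC(=O)N1C[C:5](=[O+:6][O-:2])C1`

How high is the barrier between O2 and a new bond to C5, the carbon on the other side of O6?

The step as drawn is `CCOC(=O)N1C[C:5](=[O+:6][O-:2])C1>>CCOC(=O)N1C[C:5]2(C1)[O:6][O:2]2`. The step drawn here, read from left to right, is a closure of a carbonyl oxide to a dioxirane.

What has to change? One bond forms, C5-O2, and it closes a ring of C5, O6 and O2. The bond C5-O6 is drawn double on the left, with a formal positive charge on O6 and a formal negative charge on O2. On the right it is drawn single, and both formal charges are gone. No bond breaks as drawn.

What sits next to the reacting atoms? The reactant holds a four-membered ring of three carbons and one nitrogen. C5 is joined to the two methylene carbons of that ring, and the ethoxycarbonyl group stands on the nitrogen, across the ring from C5. In the product, C5 belongs to both rings. Open at this stage are the length of the new bond at the saddle point, the state of the two carbon-oxygen bonds there, and the height of the climb.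

Is there a true saddle point between the two ends? The optimised structure has a single imaginary frequency of 466i cm-1.

How long is the new bond there? The geometry has C5-O2 at 1.97 Å at the transition state, and the closed ring has C5-O2 at 1.37 Å at the product end of the path.

How much of the new bond exists at that point, and what has happened to the old one? The charges are IAO charges and the bond orders are of Wiberg's kind, in the IAO basis, at B3LYP-D3(BJ)/def2-SVP. The calculation finds a bond order of 0.38 for C5-O2 at the transition state and a bond order of 1.41 for C5-O6. C5-O2 has covered 11% of the way to its product bond order.

What happens to the charges on the two atoms of the new bond? The starting structure carries C5 with a charge of 0.30 e at the reactant end of the path and O2 with a charge of -0.44 e. The saddle point carries C5 with a charge of 0.42 e at the transition state and O2 with a charge of -0.41 e.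

Where between reactant and product does this structure lie? The saddle point is early. Does anything interrupt the way from one end to the other? The path has a single stage.

That leaves the opening question, and energies now enter. Unless the sentence names something else, read every energy as electronic energy at ωB97M-V/def2-TZVP on geometries from B3LYP-D3(BJ)/def2-SVP in the gas phase and every barrier as measured from the minimum at the reactant end of the path. The computed climb is a 16.2 kcal/mol barrier at ωB97M-V/def2-TZVP//B3LYP-D3(BJ)/def2-SVP in the gas phase, in electronic energy, above the minimum at the reactant end of the path.

Where does the step end once the ring has closed? It ends with a -28.5 kcal/mol reaction energy at ωB97M-V/def2-TZVP//B3LYP-D3(BJ)/def2-SVP in the gas phase, in electronic energy, between the minima at the two ends of the path.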